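On seeing `COC(=O)C[N+:1](=[CH2:5])[O-:4].C[Se][CH:2]=[CH2:9]>>COC(=O)C[N:1]1[CH2:5][C@H:2]([Se]C)[CH2:9][O:4]1`, the forecaster thought that the unsubstituted nitrone carbon C5 would be open to attack and would be the electrophilic end of the dipole. As drawn, from left to right, this step is a 1,3-dipolar cycloaddition of a nitrone to an alkene. Partner A is `[CH2:5]=[N+:1]([O-:4])CC(=O)OC`, which bears N1, O4 and C5, and partner B is `[CH2:9]=[CH:2][Se]C`, which bears C2 and C9.

Anyone who makes rings for a living can read the next part straight off the drawing. Two new bonds appear, C5-C2 and O4-C9, and they close a five-membered ring of N1, C5, C2, C9 and O4. C5-N1 drops to a single bond, and so does C2-C9. The methylseleno group stands on C2, C9 is the bare terminal carbon of the alkene, and the ester group stands one methylene away from N1.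

From there the forecaster went to the electrons. It reasoned that the methylseleno group would push up the occupied frontier orbital of the alkene and would gather its density on C9. The forecaster inferred that joining C5 to the substituted carbon C2 and the oxygen to C9 would work against that polarization. It expected this path to be somewhat harder electronically than the alternative. The forecaster judged that the path would stay accessible because an unsubstituted nitrone should be a reactive dipole. The ester group should withdraw only mildly and should lower the vacant orbital of the dipole a little, which would help. The forecaster expected both new bonds to be long and the transition state to be early, because it reasoned that the addition would be strongly exothermic and the dipole small. It thought that selenium could stabilize positive character at C2 as the oxygen reached C9, and it concluded that O4-C9 would be the shorter of the two distances. It then guessed one figure for the barrier and one distance for each new bond.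

Now the calculation, starting with the geometry a chemist would want to picture. The optimised saddle point has C5-C2 at 2.20 Å at the transition state, and the forecast of 2.25 Å for C5-C2 came out 0.05 Å too long, which counts as a hit. The second new bond comes in at O4-C9 at 2.10 Å; the forecast of 2.15 Å for O4-C9 came out 0.05 Å too long, which counts as a hit. In the finished ring the same two bonds stand at C5-C2 at 1.55 Å at the product end of the path and O4-C9 at 1.44 Å.

Distances give one view of the progress, and bond orders give another. For those, charges are IAO charges and bond orders are Wiberg bond orders in the IAO basis, at B3LYP-D3(BJ)/def2-SVP. At the saddle point the calculation has C5-C2 with a bond order of 0.38 at the transition state and O4-C9 with a bond order of 0.37. On the other side of the ledger stand C5-N1 with a bond order of 1.38, C2-C9 with a bond order of 1.54 and N1-O4 with a bond order of 1.21. C5-C2 stands at 37% of its change in bond order, and O4-C9 stands at 36% of its change in bond order. The two forming bonds have made 37% of their change in bond order on average. The blind forecast that the transition state would be early holds: this is an early transition state. Along the path the bonds change in one stage.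

Back at the two separate molecules, the calculation places the HOMO of partner A at -6.1 eV at B3LYP-D3(BJ)/def2-SVP and the LUMO of partner A at -0.7 eV at B3LYP-D3(BJ)/def2-SVP. The alkene partner has the HOMO of partner B at -5.7 eV at B3LYP-D3(BJ)/def2-SVP and the LUMO of partner B at -0.1 eV at B3LYP-D3(BJ)/def2-SVP. Pairing the orbitals across the two molecules, the gap from the HOMO of partner A to the LUMO of partner B at B3LYP-D3(BJ)/def2-SVP, 6.0 eV, is larger than the gap from the HOMO of partner B to the LUMO of partner A at B3LYP-D3(BJ)/def2-SVP, 5.0 eV.

Next comes the question any chemist planning this ring would ask, which is what the step costs. For the energies, what follows is electronic energy at ωB97M-V/def2-TZVP on geometries from B3LYP-D3(BJ)/def2-SVP in the gas phase, with each barrier counted from the separated molecules, wherever nothing else is named. Over the whole step the calculation gives a -34.7 kcal/mol reaction energy at ωB97M-V/def2-TZVP//B3LYP-D3(BJ)/def2-SVP in the gas phase, in electronic energy, between the separate, relaxed molecules of the two sides. To reach the saddle point each molecule has to be bent into shape, and the electronic distortion energy of partner B at B3LYP-D3(BJ)/def2-SVP in the gas phase, 11.2 kcal/mol, is smaller than that of partner A, 14.1 kcal/mol. Against that bill stands an electronic interaction energy of -19.8 kcal/mol between the two distorted partners at the transition state at B3LYP-D3(BJ)/def2-SVP in the gas phase. The 14.1 kcal/mol of electronic energy to distort partner A, the 11.2 kcal/mol of electronic energy to distort partner B and the electronic interaction energy of -19.8 kcal/mol between them add up to the barrier of 5.5 kcal/mol in electronic energy above the separated molecules at B3LYP-D3(BJ)/def2-SVP in the gas phase. The second figure for the climb is a 10.8 kcal/mol barrier at ωB97M-V/def2-TZVP//B3LYP-D3(BJ)/def2-SVP in the gas phase, in electronic energy, above the separated molecules. The blind forecast of 13.0 kcal/mol for the barrier in electronic energy above the separated molecules at ωB97M-V/def2-TZVP//B3LYP-D3(BJ)/def2-SVP in the gas phase came out 2.2 kcal/mol too high.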